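Let us begin with what the forecaster could see: the structures, the bonds that change, the level, the medium and the question, and no number of the calculation at all. We put the same drawing on the board: `CO[c:1]1o[cH:9][cH:4][cH:6]1.C/[N:5]=[CH:8]/c1ccoc1>>CO[C@@:1]12O[C@@H:9]([CH:4]=[CH:6]1)[C@@H:8](c1ccoc1)[N:5]2C`. As drawn, from left to right, this step is a hetero-Diels-Alder reaction of a diene with a heterodienophile. Partner A is `CO[c:1]1[cH:6][cH:4][cH:9]o1`, which bears C1, C4, C6 and C9, and partner B is `C/[N:5]=[CH:8]/c1ccoc1`, which bears N5 and C8.

Let us read the drawing slowly. In partner A the five-membered ring holds one oxygen, which is joined to C1 and C9. The methoxy group stands on C1. In partner B, C8 is double-bonded to N5, N5 carries a methyl group, and C8 carries another furan ring. Two bonds form, C9-C8 and C1-N5, so the ring oxygen ends up bridging C1 and C9. Around them, C4-C6 rises to a double bond, C9-C4 and C6-C1 drop to single bonds, and C8-N5 drops to a single bond.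

What could one say from this alone? The forecaster reasoned from the methoxy group on C1. It reasoned that this group would donate into the ring and would concentrate electron density at the far terminus C9. In the forecaster's view C9 would be the nucleophilic end of the diene. C8 would be the electrophilic end of the imine, with nitrogen carrying the polarity of the double bond. The forecaster argued that both oxygens on C1 would stabilize the positive charge developing there. It argued that N5 would tolerate the negative charge. The forecaster expected a fairly mature partial bond for C9-C8 at the transition state and a still long C1-N5.

The forecaster thought the barrier would be set by the loss of the furan ring's stabilization and by the weak reactivity of a neutral imine. It expected the electron-rich diene to help somewhat. It reasoned that no catalyst or polar medium would be there to help. The forecaster judged that the transition state would be central overall because one bond would be well advanced and the other barely begun. It reasoned too that the furan ring would have partly lost its planar shape.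

Now we turn to the calculation, one item at a time. What sort of path do we have? The path has a single stage, and its transition state has a single imaginary frequency of 543i cm-1.

How long are the two new bonds there? Take the one joining C9 to C8. The optimised structure has C9-C8 measuring 1.96 Å at the transition state. The forecast of 2.05 Å for C9-C8 is 0.09 Å longer than the calculated value and counts as a hit. Across the ring, the transition state has C1-N5 measuring 2.09 Å. The forecast of 2.65 Å for C1-N5 is 0.56 Å longer than the calculated value. For a yardstick we write the finished bonds beside them, with C9-C8 measuring 1.58 Å at the product end of the path and C1-N5 measuring 1.50 Å.

A second ruler helps here: the bond orders. Bond orders are Wiberg bond orders in the IAO basis and charges are IAO charges, at B3LYP-D3(BJ)/def2-SVP. For the two forming bonds the calculation has a bond order of 0.53 for C9-C8 at the transition state and a bond order of 0.38 for C1-N5. Placed on the scale from reactant to product, C9-C8 stands at 57% of its change in bond order, and C1-N5 stands at 41% of its change in bond order. On average the two forming bonds stand at 49% of their change in bond order. The imaginary mode offers another view of the same two bonds: C9-C8 makes up 63% of the stretching of the two forming bonds in the imaginary mode, and C1-N5 makes up 37% of the stretching of the two forming bonds in the imaginary mode. The blind forecast that the transition state would be central holds: this is a central transition state.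

Let us also look at the bonds that change their order in the frame. Inside the furan ring of partner A the computed structure has a bond order of 1.63 for C4-C6 at the transition state, a bond order of 1.20 for C9-C4 and a bond order of 1.18 for C6-C1. On the imine side we read a bond order of 1.33 for C8-N5.

What of the frontier orbitals of the separated partners? The gap from the HOMO of partner B to the LUMO of partner A at B3LYP-D3(BJ)/def2-SVP, 7.0 eV, is larger than the gap from the HOMO of partner A to the LUMO of partner B at B3LYP-D3(BJ)/def2-SVP, 4.7 eV.

The energy comes now, the item we have held back. The level is ωB97M-V/def2-TZVP//B3LYP-D3(BJ)/def2-SVP in the gas phase, the energies are given in electronic energy and a barrier is counted from the separated molecules, unless something else is named. Over the whole step there is a -5.3 kcal/mol reaction energy at ωB97M-V/def2-TZVP//B3LYP-D3(BJ)/def2-SVP in the gas phase, in electronic energy, between the separate, relaxed molecules of the two sides. We can split the climb into the distortion of each partner and the interaction between them. The electronic distortion energy of partner B at B3LYP-D3(BJ)/def2-SVP in the gas phase, 21.2 kcal/mol, is smaller than that of partner A, 28.9 kcal/mol. The 28.9 kcal/mol of electronic energy to distort partner A, the 21.2 kcal/mol of electronic energy to distort partner B and the electronic interaction energy of -24.9 kcal/mol between them add up to the barrier of 25.2 kcal/mol in electronic energy above the separated molecules at B3LYP-D3(BJ)/def2-SVP in the gas phase. On the board, then, the climb comes out as a 26.9 kcal/mol barrier at ωB97M-V/def2-TZVP//B3LYP-D3(BJ)/def2-SVP in the gas phase, in electronic energy, above the separated molecules. The blind forecast of 27.0 kcal/mol for the barrier in electronic energy above the separated molecules at ωB97M-V/def2-TZVP//B3LYP-D3(BJ)/def2-SVP in the gas phase lies 0.1 kcal/mol over the calculated value and counts as a hit.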